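In the diene `Cl[C:4]1=[CH:9][CH:1]=[CH:6]C1` the chlorine sits on C4, one terminus of the four-carbon unit C4, C9, C1 and C6, and an unlabelled methylene group closes the five-membered ring between C4 and C6. In the partner `[CH2:7]=[CH:2]C#N` the cyano group sits on C2, while C7 is a plain methylene end. The product `N#C[C@@H:2]1[CH2:7][C@@:4]2(Cl)[CH:9]=[CH:1][C@@H:6]1C2` shows what has to happen: C4-C7 forms and C6-C2 forms. C4-C9 drops to a single bond, C1-C6 drops to a single bond, C7-C2 drops to a single bond, and C9-C1 rises to a double bond. At the saddle point the reacting atoms form a ring of six atoms, in the exo shape.

From the structures alone, the forecaster reasoned that the cyano group would lower the empty orbital of the alkene partner and make the addition easy. It reasoned that the chlorine on C4 should perturb the diene only slightly. The forecaster thought the cyclic diene would be reactive because its termini would already lie close to one another. For the energy balance, the forecaster argued that trading two pi bonds for two sigma bonds should release much energy, and it expected the bicyclic frame and the move of chlorine to a saturated carbon to take a little of that back.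

A convention is needed before any energy is quoted: unless something else is named, an energy here is an electronic energy at ωB97M-V/def2-TZVP on geometries from B3LYP-D3(BJ)/def2-SVP in the gas phase, and a barrier is counted from the separated molecules. For this saddle point the calculation gives a 14.5 kcal/mol barrier in electronic energy above the separated molecules at ωB97M-V/def2-TZVP//B3LYP-D3(BJ)/def2-SVP in the gas phase. The blind forecast of 18.0 kcal/mol for the barrier in electronic energy above the separated molecules at ωB97M-V/def2-TZVP//B3LYP-D3(BJ)/def2-SVP in the gas phase was 3.5 kcal/mol too high. The balance of the step comes out as a -32.6 kcal/mol reaction energy in electronic energy between the separate, relaxed molecules of the two sides at ωB97M-V/def2-TZVP//B3LYP-D3(BJ)/def2-SVP in the gas phase. On the reaction energy, the blind forecast of -33.0 kcal/mol for the reaction energy in electronic energy between the separate, relaxed molecules of the two sides at ωB97M-V/def2-TZVP//B3LYP-D3(BJ)/def2-SVP in the gas phase was 0.4 kcal/mol too low, which counts as a hit.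

The same saddle point carries a second number once the count starts elsewhere. With the two partners already associated, the climb is an 18.9 kcal/mol barrier in electronic energy above the complex of the two partners at ωB97M-V/def2-TZVP//B3LYP-D3(BJ)/def2-SVP in the gas phase. At the level of the geometries themselves, counted from the complex of the two partners the barrier in electronic energy at B3LYP-D3(BJ)/def2-SVP in the gas phase is 6.1 kcal/mol higher than counted from the separated molecules. One caution: in a basis of this size each partner borrows the other's basis functions once the two are close, which lowers the complex and the transition state by a few kcal/mol against the separated molecules (basis-set superposition).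

The remaining variable covered is the level of theory on fixed geometries: the barrier in electronic energy above the separated molecules in the gas phase, always with the saddle point and the minima on both sides as optimised at B3LYP-D3(BJ)/def2-SVP, comes to 9.2 kcal/mol at B3LYP-D3(BJ)/def2-SVP, 17.9 kcal/mol at B3LYP/6-31G(d), 13.4 kcal/mol at ωB97X-D/def2-SVP, 16.6 kcal/mol at ωB97X-D/def2-TZVP and 14.5 kcal/mol at ωB97M-V/def2-TZVP. Expressed as shifts, set against B3LYP-D3(BJ)/def2-SVP, B3LYP/6-31G(d)//B3LYP-D3(BJ)/def2-SVP raises the barrier, counted from the separated molecules, by 8.7 kcal/mol, both in electronic energy in the gas phase. With a different functional in the same basis, set against B3LYP-D3(BJ)/def2-SVP, ωB97X-D/def2-SVP//B3LYP-D3(BJ)/def2-SVP raises the barrier, counted from the separated molecules, by 4.1 kcal/mol, both in electronic energy in the gas phase. For that functional in the triple-zeta basis, set against B3LYP-D3(BJ)/def2-SVP, ωB97X-D/def2-TZVP//B3LYP-D3(BJ)/def2-SVP raises the barrier, counted from the separated molecules, by 7.4 kcal/mol, both in electronic energy in the gas phase.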